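I look at what the forecaster looked at: `c1cc2NC([C@](c3[c:4]([O-:6])cccc3)(c3ccccc3)c2cc1)=O.[CH2:9](c1ccc(cc1)F)[Br:7]>>c1cc[c:4](c([C@@]2(c3ccccc3)c3ccccc3NC2=O)c1)[O:6][CH2:9]c1ccc(cc1)F.[Br-:7]`. The forecaster thought that the charged oxygen and the polar bromide would bind to each other before anything else. It reasoned that the charge on O6 would spread into its ring. That should make the oxygen a weaker attacker than an alkoxide oxygen, and it should add to the barrier. The lactam nitrogen-hydrogen group might steady the charge in the bound pair, and the forecaster reasoned that losing part of this would add a little more. Against that, C9 should be a favourable centre, because the neighbouring ring should steady the transition state. Bromide should be a good leaving group, and the new carbon-oxygen bond should make the step clearly exothermic. The forecaster concluded with one figure for the barrier. It expected C9-Br7 to be stretched at the transition state. It expected O6-C9 to stay long of its final length. It reasoned that a benzylic centre would allow both distances to be long.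

Now I turn to the calculation. As drawn, the step is a displacement of halide from an alkyl halide by an aryloxide. The energies and coordinates were computed with OrbMol v2, a neural network potential. The scale is gas-phase electronic energy, from the complex of both partners, if nothing else is said.

How high is the step? The calculation lands on a 13.7 kcal/mol barrier. The blind forecast of 11.0 kcal/mol for the barrier ended up 2.7 kcal/mol too low. The barrier rests on one initial conformer.

I take the bonds next. GFN2-xTB supplied charges and Wiberg bond orders. The saddle point shows an O6-C9 bond order of 0.29 at the saddle beside a C9-Br7 bond order of 0.46. On the ring side of O6 I read a C4-O6 bond order of 1.29. And the charge? The substrate has given up charge at the transition state, and the fluorobenzyl bromide has taken up charge at the saddle point.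

Now the distances, one bond at a time. I begin with C9-Br7 of length 1.98 Å at the start of the path. Beside it stands a C9-Br7 distance of 2.49 Å in the transition structure. The guess of 2.33 Å for C9-Br7 turned out 0.16 Å too short.

The oxygen side remains. I note O6-C9 at 1.43 Å in the path's last minimum. The optimised structure has O6-C9 at 2.07 Å at the saddle point. The guess of 2.03 Å for O6-C9 came out 0.04 Å too short. The potential imitates ωB97M-V with def2-TZVPD.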